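The ring of atoms in which the bonds change, six atoms at the saddle point and exo in shape, belongs to the step `O=[S@@:3]1[O:1][CH2:2][CH:9]=[CH:7][C@@H:4]1c1ccc(C(F)(F)F)cc1>>O=[S:3]=[O:1].FC(F)(F)c1ccc(/[CH:4]=[CH:7]\[CH:9]=[CH2:2])cc1`. As drawn, from left to right, this step is a retro-hetero-Diels-Alder loss of sulfur dioxide from a sultine to a diene. The sultine, `O=[S@@:3]1[O:1][CH2:2][CH:9]=[CH:7][C@@H:4]1c1ccc(C(F)(F)F)cc1`, has a ring of one sulfur, one oxygen and four carbons, which runs from S3 through O1, C2, C9, C7 and C4 back to S3. S3 bears a second oxygen outside the ring by a double bond, and it is drawn as a stereocentre. O1 links S3 to the methylene carbon C2. C9 and C7 are the two alkene carbons of the ring, each with one hydrogen, and C7 is joined to C4. C4, also a drawn stereocentre, carries one hydrogen and a phenyl ring, and that phenyl ring has a trifluoromethyl group para to C4. Two bonds break, C4-S3 and C2-O1, both of them single bonds of the ring. S3 and O1, already bonded to each other, leave as `O=[S:3]=[O:1]`, in which O1-S3 rises to a double bond. The four carbons of the ring make up the open chain of the diene, `[CH2:2]=[CH:9]/[CH:7]=[CH:4]\c1ccc(C(F)(F)F)cc1`: C4-C7 rises to a double bond, C9-C2 rises to a double bond, and C7-C9 drops to a single bond. C2 is now a terminal methylene carbon, and C4 bears its hydrogen and the aryl group on a double bond drawn Z. One level throughout, B3LYP-D3(BJ)/def2-SVP, geometries and harmonic frequencies included; 298.15 K, an ideal gas at 1 atm; in this class one molecule passes through the saddle point; each barrier is taken from the reactant at its lowest located minimum. The Gibbs free energy of activation is the electronic barrier plus the changes in zero-point energy and thermal enthalpy, plus the entropy term, which is minus the temperature times the change in entropy. -1.8 kcal/mol: that is the correction of this step, whose barrier is 22.5 kcal/mol in electronic energy and 20.7 kcal/mol in free energy. Taken alone the entropy term amounts to -0.3 kcal/mol; with one molecule, translation is kept and rotation nearly so, and what changes is vibration. Counted over 324 of the class's steps, the correction has a median of -1.9 kcal/mol; the middle four fifths reach from -2.3 kcal/mol to -1.2 kcal/mol; the step told here lies inside that range. For a further step of the class: its electronic barrier less 1.9 kcal/mol, margin 0.7 kcal/mol: enough in at least four of five counted steps. Applied here the rule yields 20.6 kcal/mol, the calculation 20.7 kcal/mol; that leaves 0.1 kcal/mol, which is inside the margin. On the same geometries the more reliable ωB97M-V/def2-TZVP gives this step an electronic barrier of 31.7 kcal/mol.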